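Notes to self on one step, as drawn: `CC(=O)[N-:2]/[N+:3](C)=[N:6]/C.C[C:7]([N+](=O)[O-])=[CH2:5]>>CC(=O)[N:2]1[N:3](C)[N:6](C)[C@@:7](C)([N+](=O)[O-])[CH2:5]1`. The forecaster reasoned that the negatively charged N2 should be the most nucleophilic atom of the dipole. It reasoned that C5 should be the most electrophilic carbon of the alkene, since negative charge pushed onto C7 would spread into the nitro group.

As drawn, from left to right, this step is a 1,3-dipolar cycloaddition of an azimine to an alkene.

Partner A is `C/[N:6]=[N+:3](\C)[N-:2]C(C)=O`, which bears N2, N3 and N6, and partner B is `[CH2:5]=[C:7](C)[N+](=O)[O-]`, which bears C5 and C7.

Reading the drawing: N2 carries the acetyl group and a formal negative charge, N3 carries a methyl group and a formal positive charge, and N6 carries the other methyl group. C7 carries a methyl group and the nitro group, and C5 is the methylene end of the alkene. Two bonds form, N6-C7 and N2-C5. N6-N3 drops to a single bond, and C7-C5 drops to a single bond. The product as drawn holds a five-membered ring.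

The forecaster concluded that N2-C5 should lead and be well advanced at the transition state. It judged that N6-C7 should lag at a clearly greater distance, since C7 should be developing anionic character rather than accepting electrons. It expected the charge-separated dipole and the strongly activated alkene to keep the barrier from the complex down. It expected the acetyl group to work against that by pulling density from N2. The forecaster concluded that the transition state should sit early on the path, with one bond well formed and the other barely begun in a strongly exothermic reaction.

Now the calculation. The saddle point has exo shape. How far apart are the reacting atoms there? The optimised structure has an N2-C5 distance of 1.94 Å at the transition state. The forecast of 2.05 Å for N2-C5 came out 0.11 Å too long, which counts as a hit. The other forming bond comes with an N6-C7 distance of 2.39 Å. The forecast of 2.55 Å for N6-C7 came out 0.16 Å too long. For scale, the path ends with an N2-C5 distance of 1.46 Å at the product end of the path, beside an N6-C7 distance of 1.43 Å.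

For the electronic side of the same structure, a note on terms: the charges are IAO charges and the bond orders are of Wiberg's kind, in the IAO basis, at B3LYP-D3(BJ)/def2-SVP. How far have the bonds come? The saddle point carries an N2-C5 bond order of 0.47 at the transition state, beside an N6-C7 bond order of 0.22. The two bonds drawn double in the reactants stand at an N6-N3 bond order of 1.45 and a C7-C5 bond order of 1.40. N2-C5 stands at 48% of its change in bond order, and N6-C7 stands at 22% of its change in bond order. On average the two forming bonds stand at 35% of their change in bond order. The blind forecast that the transition state would be early holds: the transition state is early. At the transition state, N2-C5 is further along than N6-C7.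

Which way does charge go between the partners? Partner A has given up 0.14 e of charge at the transition state, and partner B has taken up 0.14 e of charge at the transition state. On the frontier orbitals, the gap from the HOMO of partner A to the LUMO of partner B at B3LYP-D3(BJ)/def2-SVP, 3.9 eV, is smaller than the gap from the HOMO of partner B to the LUMO of partner A at B3LYP-D3(BJ)/def2-SVP, 6.0 eV.

Now the energy side, and first the convention for these notes: barriers are counted from the complex of the two partners; unless something else is named they are given in electronic energy, in the gas phase, at ωB97M-V/def2-TZVP//B3LYP-D3(BJ)/def2-SVP. What does it cost to bend the two partners into their saddle-point shapes? The electronic distortion energy of partner A at B3LYP-D3(BJ)/def2-SVP in the gas phase, 5.7 kcal/mol, is smaller than that of partner B, 9.7 kcal/mol. Against that cost stands an electronic interaction energy of -15.9 kcal/mol between the two distorted partners at the transition state at B3LYP-D3(BJ)/def2-SVP in the gas phase. Across the whole step, the calculation has a -31.0 kcal/mol reaction energy in electronic energy between the minima at the two ends of the path at ωB97M-V/def2-TZVP//B3LYP-D3(BJ)/def2-SVP in the gas phase.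

Last question: how high is the climb itself? Keeping the structures of the saddle point and of the minima on both sides as B3LYP-D3(BJ)/def2-SVP gave them, the barrier in electronic energy above the complex of the two partners in the gas phase is 12.3 kcal/mol at B3LYP-D3(BJ)/def2-SVP, 12.6 kcal/mol at B3LYP-D3(BJ)/6-31G(d), 14.7 kcal/mol at B3LYP-D3(BJ)/def2-TZVP, 12.3 kcal/mol at PBE0-D3(BJ)/def2-TZVP and 16.7 kcal/mol at ωB97M-V/def2-TZVP. The blind forecast of 12.0 kcal/mol for the barrier in electronic energy above the complex of the two partners at ωB97M-V/def2-TZVP//B3LYP-D3(BJ)/def2-SVP in the gas phase came out 4.7 kcal/mol too low.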